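Let me read the structures before anything else. `O=[C:4]=[C:3](F)F` has two fluorines on C3. C3 is double-bonded to C4, and C4 is the carbonyl carbon. `CC(C)C(C)(C)[C:5]#[CH:7]` has a triple bond between C5 and C7. C7 carries a hydrogen. C5 carries a quaternary carbon, and that carbon bears two methyl groups and an isopropyl group.

So neither molecule is symmetric at its reacting carbons. That gives me two ways to join them, and I write both down. One way joins the carbonyl carbon to the substituted carbon. On this substituted carbon to carbonyl carbon path, C4-C5 forms and C3-C7 forms: `O=[C:4]=[C:3](F)F.CC(C)C(C)(C)[C:5]#[CH:7]>>CC(C)C(C)(C)[C:5]1=[CH:7][C:3](F)(F)[C:4]1=O`. The product is `CC(C)C(C)(C)[C:5]1=[CH:7][C:3](F)(F)[C:4]1=O`. The other way joins the carbonyl carbon to the unsubstituted carbon. On this unsubstituted carbon to carbonyl carbon path, C4-C7 forms and C3-C5 forms: `O=[C:4]=[C:3](F)F.CC(C)C(C)(C)[C:5]#[CH:7]>>CC(C)C(C)(C)[C:5]1=[CH:7][C:4](=O)[C:3]1(F)F`. The product is `CC(C)C(C)(C)C1=CC(=O)C1(F)F`.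

Either product is a four-membered ring holding a carbonyl group and one double bond. In both, C3-C4 drops to a single bond and C5-C7 drops to a double bond. One product has C3 bonded to C7. The other has C3 bonded to C5, the ring carbon with the quaternary group. Same ring size, different neighbours for C3.

Several things are open. What do the charges on C5 and C7 look like at each transition state? How high is each barrier? Which new bond has come further on each path?

Now I go to the transition states. The bond orders are of Wiberg's kind, in the IAO basis and the charges are IAO charges, at B3LYP-D3(BJ)/def2-SVP. I begin on the substituted carbon to carbonyl carbon path. The calculation has a charge of 0.04 e on C5 at the transition state of the substituted carbon to carbonyl carbon path and a charge of -0.15 e on C7. Now I switch to the unsubstituted carbon to carbonyl carbon path, where C5 and C7 have swapped partners. Its transition state carries a charge of 0.08 e on C5 at the transition state of the unsubstituted carbon to carbonyl carbon path and a charge of -0.20 e on C7.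

Next come the barriers, both counted from the same starting molecules. The level is ωB97M-V/def2-TZVP//B3LYP-D3(BJ)/def2-SVP in the gas phase, the energies are given in electronic energy and a barrier is counted from the separated molecules, unless something else is named. From the unsubstituted carbon to carbonyl carbon path to the substituted carbon to carbonyl carbon path the barrier in electronic energy above the separated molecules at ωB97M-V/def2-TZVP//B3LYP-D3(BJ)/def2-SVP in the gas phase goes up by 1.1 kcal/mol, from 4.7 kcal/mol to 5.8 kcal/mol. With both numbers standing, the unsubstituted carbon to carbonyl carbon path is favoured over the substituted carbon to carbonyl carbon path, of the paths computed.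

What sets the two transition states apart? I take it one question at a time. How far along the path does each one stand? The transition state is early in both paths. Which new bond has come further on the substituted carbon to carbonyl carbon path? At the transition state of the substituted carbon to carbonyl carbon path, C4-C5 is further along than C3-C7. And on the other path? C4-C7 is further along than C3-C5 at the transition state of the unsubstituted carbon to carbonyl carbon path. How even are the two new bonds on each path? The synchronicity at the transition state of the substituted carbon to carbonyl carbon path, 0.42, is larger than that at the transition state of the unsubstituted carbon to carbonyl carbon path, 0.34. What about the two atoms of the first molecule? The two paths are about the same in the mean share of their change in bond order that the two forming bonds have made, the charge on C3 and the charge on C4, all at the transition state.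

Now the products. The reaction energy in electronic energy between the separate, relaxed molecules of the two sides at ωB97M-V/def2-TZVP//B3LYP-D3(BJ)/def2-SVP in the gas phase on the unsubstituted carbon to carbonyl carbon path, -74.6 kcal/mol, and that on the substituted carbon to carbonyl carbon path, -74.2 kcal/mol, are about the same.

One last look at the barriers, this time from the step that gave the structures. The barrier in electronic energy above the separated molecules at B3LYP-D3(BJ)/def2-SVP in the gas phase on the substituted carbon to carbonyl carbon path, 1.4 kcal/mol, is higher than that on the unsubstituted carbon to carbonyl carbon path, -1.0 kcal/mol.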